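The bonds to be made and broken are read from the labelled step `CO/[C:6](=[N:7]\C)[N-:2][N+:9]#[C:3]c1ccc(Cl)cc1>>CO[c:6]1[n:7](C)[c:3](-c2ccc(Cl)cc2)[n:9][n:2]1`. As drawn, from left to right, this step is a ring closure of an N-imidoyl nitrile imine to a 4H-1,2,4-triazole. One bond forms, C3-N7, and no pair of atoms joined on the left is parted on the right. The triple bond C3-N9 drops to a double bond, the double bond C6-N7 drops to a single bond, and the single bond N2-C6 rises to a double bond. The reactant is an open chain of five atoms in the order C3, N9, N2, C6, N7, with formal charges on two of them: N2 is negative and N9 positive. The two ends of that chain, C3 and N7, are the atoms that meet, so the chain closes on itself. At the C3 end of the new bond sits a para-chlorophenyl group, at the N7 end a methyl group, and C6 bears a methoxy group. C3 has two neighbours in the reactant, N9 and the aryl carbon, and three in the product. The product carries no formal charge and is a five-membered ring of three nitrogen atoms and two carbon atoms. The ring nitrogen N7 has three single bonds as drawn, to C3, C6 and the methyl carbon. N9 and N2 are the two adjacent ring nitrogens, with no substituent on either. The comparison is of electronic energies in the gas phase; one set of geometries, optimised at B3LYP-D3(BJ)/def2-SVP, serves both levels; reaction energies are differences between the reactant and the product, each at its lowest located minimum. At B3LYP-D3(BJ)/def2-SVP this step's reaction energy is -51.0 kcal/mol; at B3LYP-D3(BJ)/def2-TZVP it is -49.2 kcal/mol: the reaction energy shifts by +1.8 kcal/mol. Among the 65 steps counted for this class, the median shift is +1.7 kcal/mol and eight of ten fall between +1.0 kcal/mol and +2.2 kcal/mol; this step is among those counted and lies inside that span. For a further step of this class, add 1.7 kcal/mol to its reaction energy at B3LYP-D3(BJ)/def2-SVP to estimate the one at B3LYP-D3(BJ)/def2-TZVP; 0.7 kcal/mol is the margin, as far as that span reaches from the median; the margin is on the shift between the two levels alone, not on how accurate either level is. On this step: -51.0 kcal/mol plus 1.7 kcal/mol gives -49.3 kcal/mol, against -49.2 kcal/mol at B3LYP-D3(BJ)/def2-TZVP, 0.1 kcal/mol away, inside the margin; taken over unchanged, the value at B3LYP-D3(BJ)/def2-SVP would lie 1.8 kcal/mol from the one at B3LYP-D3(BJ)/def2-TZVP. On the same geometries the more reliable ωB97M-V/def2-TZVP gives this step a reaction energy of -58.8 kcal/mol.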